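`C[c:7]1o[c:5](C)[cH:8][cH:1]1.C1COC([CH:4]=[O:6])O1`

The bonds change in a ring of six atoms, C7, C1, C8, C5, O6 and C4, in the step `C[c:7]1o[c:5](C)[cH:8][cH:1]1.C1COC([CH:4]=[O:6])O1>>C[C@@:7]12O[C@@:5](C)([CH:8]=[CH:1]1)[O:6][C@@H:4]2C1OCCO1`. C7 and C5 are the methyl-bearing carbons on either side of the ring oxygen of `C[c:7]1[cH:1][cH:8][c:5](C)o1`, and C4 and O6 are the carbon and oxygen of the aldehyde group of `[O:6]=[CH:4]C1OCCO1`. Two bonds form, C7-C4 and C5-O6. C7-C1, C8-C5 and C4-O6 each drop to a single bond, and C1-C8 rises to a double bond. The step drawn here, read from left to right, is a hetero-Diels-Alder reaction of a diene with a heterodienophile. The transition state on this path is exo. How high is its barrier? From which starting point is that height counted, and what becomes of it when the level of theory changes on fixed structures?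

Unless something else is named, barriers are counted from the separated molecules and given in electronic energy, in the gas phase, at ωB97M-V/def2-TZVP//B3LYP-D3(BJ)/def2-SVP. For this saddle point the calculation gives a barrier that comes to 17.1 kcal/mol above the separated molecules, in electronic energy at ωB97M-V/def2-TZVP//B3LYP-D3(BJ)/def2-SVP in the gas phase. The two partners also form a complex, and that minimum at the reactant end of the path is a starting point of its own. The same saddle point then carries a barrier that comes to 23.2 kcal/mol above the complex of the two partners, in electronic energy at ωB97M-V/def2-TZVP//B3LYP-D3(BJ)/def2-SVP in the gas phase. The gap between the two zeros can also be stated directly. Counted from the complex of the two partners the barrier in electronic energy at B3LYP-D3(BJ)/def2-SVP in the gas phase is 8.4 kcal/mol higher than counted from the separated molecules. Keep basis-set superposition in mind: with a double-zeta basis, partners that sit close use each other's basis functions, so the complex and the saddle point both come out a few kcal/mol too low relative to the separated molecules.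

The structures now stay fixed while the level of theory changes. One set of structures, the saddle point and the minima on both sides as optimised at B3LYP-D3(BJ)/def2-SVP, gives a barrier in electronic energy above the separated molecules in the gas phase of 14.7 kcal/mol at B3LYP-D3(BJ)/def2-SVP, 14.6 kcal/mol at M06-2X/6-31G(d), 18.8 kcal/mol at M06-2X/def2-TZVP, 11.3 kcal/mol at PBE0-D3(BJ)/def2-SVP and 17.1 kcal/mol at ωB97M-V/def2-TZVP. Each of these values can be read against the level that produced the geometries. Set against B3LYP-D3(BJ)/def2-SVP, M06-2X/6-31G(d)//B3LYP-D3(BJ)/def2-SVP moves the barrier, counted from the separated molecules, by 0.1 kcal/mol: the two values count as about the same; both barriers are in electronic energy in the gas phase. In the next pair, set against B3LYP-D3(BJ)/def2-SVP, M06-2X/def2-TZVP//B3LYP-D3(BJ)/def2-SVP raises the barrier, counted from the separated molecules, by 4.1 kcal/mol; both barriers are in electronic energy in the gas phase. In the last pair, set against B3LYP-D3(BJ)/def2-SVP, PBE0-D3(BJ)/def2-SVP//B3LYP-D3(BJ)/def2-SVP lowers the barrier, counted from the separated molecules, by 3.4 kcal/mol; both barriers are in electronic energy in the gas phase.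

Where does the step lead once the new ring of `C[C@@]12C=C[C@@](C)(O1)[C@@H](C1OCCO1)O2` has closed? The step has a 7.1 kcal/mol reaction energy between the minima at the two ends of the path, in electronic energy at B3LYP-D3(BJ)/def2-SVP in the gas phase. The path also shows a 0.7 kcal/mol reaction energy between the minima at the two ends of the path, in electronic energy at ωB97M-V/def2-TZVP//B3LYP-D3(BJ)/def2-SVP in the gas phase.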